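`O=c1o[cH:6][cH:7][cH:9][c:5]1C(F)(F)F.CN(C)C(=O)[C:2]#[CH:4]`

C5 of `O=c1o[cH:6][cH:7][cH:9][c:5]1C(F)(F)F` carries the trifluoromethyl group and stands next to the ring carbonyl carbon, while C6 carries one hydrogen and is bonded to the ring oxygen. Between them lie C7 and C9, each with one hydrogen. In `CN(C)C(=O)[C:2]#[CH:4]`, C2 carries the dimethylamide group and C4 carries the terminal hydrogen. The reaction as drawn is `O=c1o[cH:6][cH:7][cH:9][c:5]1C(F)(F)F.CN(C)C(=O)[C:2]#[CH:4]>>CN(C)C(=O)[C:2]1=[CH:4][C@H:6]2OC(=O)[C@:5]1(C(F)(F)F)[CH:9]=[CH:7]2`. The step drawn here, read from left to right, is a Diels-Alder reaction of a 2-pyrone with an alkyne. Two bonds form, C5-C2 and C6-C4.

The forecaster reasoned that both partners were electron-poor and that their frontier orbitals would match poorly. It reasoned that the ring would give up a weak stabilization, and it judged the alkyne a poor dienophile. The forecaster concluded that these features would push the barrier up. The forecaster expected a single kinetic stage, since no zwitterion should be stabilized well enough to become an intermediate. The forecaster reasoned that the dimethylamide group would make C4 the more electrophilic alkyne carbon, and it mistook C6 for the more nucleophilic diene terminus, which in this pyrone is C5. It concluded that C6-C4 should form first and that C5-C2 should lag behind at the carbon bearing the trifluoromethyl group. The forecaster expected a strongly exothermic step, since strong carbon-carbon sigma bonds would replace pi bonds, and it concluded that the transition state should be early.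

Barriers are counted from the complex of the two partners; unless something else is named they are given in electronic energy, in the gas phase, at B3LYP-D3(BJ)/def2-SVP. Bond orders are Wiberg bond orders in the IAO basis.

Where does the transition state lie? The transition state comes at 35% of the stretch of the path in which the bonds change. In the two forming bonds C5-C2 and C6-C4, 35% into the stretch of the path in which the bonds change, the electronic energy at B3LYP-D3(BJ)/def2-SVP in the gas phase stands at 26.2 kcal/mol above the complex of the two partners; C5-C2 is 2.55 Å long (bond order 0.22), C6-C4 is 1.99 Å long (0.46). Regarding position, the blind forecast that the transition state would be early holds: the two forming bonds have made 35% of their change in bond order at the transition state, on average: by that measure (under 40% early, over 60% late) it is early; where it lies on the way, in per cent of the stretch, is another measure. The climb to this saddle point shows a barrier in electronic energy above the complex of the two partners at ωB97M-V/def2-TZVP//B3LYP-D3(BJ)/def2-SVP in the gas phase that comes to 29.5 kcal/mol. Beside it stands a barrier in electronic energy above the complex of the two partners at B3LYP-D3(BJ)/def2-SVP in the gas phase that comes to 26.2 kcal/mol. The blind forecast of 25.0 kcal/mol for the barrier in electronic energy above the complex of the two partners at B3LYP-D3(BJ)/def2-SVP in the gas phase was 1.2 kcal/mol too low, which counts as a hit.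

Do the two new bonds change together or one after the other? The blind forecast that C6-C4 would change before C5-C2 along the path holds: along the path C5-C2 lags behind C6-C4. C6-C4 is half changed at 37% of the stretch of the path in which the bonds change; C5-C2 is half changed at 57% of that stretch. As for the form of the profile, the blind forecast that the path would run in one stage holds: the path has a single stage.

The same two bonds, C5-C2 and C6-C4, come next: 98% into the stretch of the path in which the bonds change, the electronic energy at B3LYP-D3(BJ)/def2-SVP in the gas phase stands at 12.6 kcal/mol below the complex of the two partners; C5-C2 is 1.72 Å long (bond order 0.86), C6-C4 is 1.53 Å long (0.97). The point at 98% of that stretch is not the path's end: its energy stands 12.3 kcal/mol above the minimum at the product end of the path. The calculation gives a -24.9 kcal/mol reaction energy in electronic energy between the minima at the two ends of the path at B3LYP-D3(BJ)/def2-SVP in the gas phase.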